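Both members are written as `C[c:2]1[o:4][c:1](=O)[nH][c:3]1C>>C[C:2](=[O:4])[C:3]1(C)N[C:1]1=O` and `C[c:3]1[nH][c:1](=O)[o:4][c:2]1O>>C[C@@:3]1([C:2](O)=[O:4])N[C:1]1=O`. In each reactant a five-membered ring holds C1, O4, C2 and C3 along with a nitrogen atom, and C1 bears an exocyclic oxygen. C3 carries a methyl group in both. The one change sits on C2: a methyl group in `C[c:3]1[nH][c:1](=O)[o:4][c:2]1C`, a hydroxy group in `C[c:3]1[nH][c:1](=O)[o:4][c:2]1O`. C2 is joined to O4 and to C3. The varied group thus stands next to both ends of the reorganisation. As drawn, C1-O4 breaks and C1-C3 forms, which leaves a three-membered ring in the product and turns C2 into a carbonyl carbon; the reacting atoms make a ring of four atoms at the transition state.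

The forecaster reasoned that a lone pair of the hydroxy group would push electron density toward C3 and make it the stronger nucleophile toward C1. It reasoned that the new carbonyl at C2 would be a carboxylic acid, and that part of this stabilisation should be felt while O4 is leaving C1. The forecaster thought that the hydroxy group would also stabilise the reactant ring somewhat, so it expected the advantage of the hydroxy member to stay moderate.

An energy now needs its convention: unless something else is named, an energy here is an electronic energy at ωB97M-V/def2-TZVP on geometries from B3LYP-D3(BJ)/def2-SVP in the gas phase, and a barrier is counted from the minimum at the reactant end of the path. On which member passes over the saddle point at what cost, the blind forecast that the hydroxy member would have the lower barrier holds: the barrier in electronic energy above the minimum at the reactant end of the path at ωB97M-V/def2-TZVP//B3LYP-D3(BJ)/def2-SVP in the gas phase for the hydroxy member, 49.2 kcal/mol, is lower than that for the methyl member, 66.1 kcal/mol. The calculation gives the difference directly: the barrier in electronic energy above the minimum at the reactant end of the path at ωB97M-V/def2-TZVP//B3LYP-D3(BJ)/def2-SVP in the gas phase of the hydroxy member lies 16.9 kcal/mol below that of the methyl member. On the size of that gap, the blind forecast of 4.0 kcal/mol for the gap by which the hydroxy member would lie below the other, both barriers taken in electronic energy above the minimum at the reactant end of the path at ωB97M-V/def2-TZVP//B3LYP-D3(BJ)/def2-SVP in the gas phase, came out 12.9 kcal/mol too small.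

The bond to ask about next is the one to the departing oxygen beside the varied group. According to the calculation, C1-O4 at the transition state of the methyl member, 2.28 Å, is longer than that bond at the transition state of the hydroxy member, 2.21 Å. For the progress of the bonds, bond orders are Wiberg bond orders in the IAO basis, at B3LYP-D3(BJ)/def2-SVP. Within each member the calculation finds that at the transition state of the methyl member, C1-C3 is less advanced than C1-O4, and at the transition state of the hydroxy member, C1-C3 is less advanced than C1-O4. Averaged over both bonds, the calculation gives that the mean share of their change in bond order that the two forming and breaking bonds have made at the transition state of the methyl member, 56%, is larger than that at the transition state of the hydroxy member, 49%, while the transition state is central in both members. As to how evenly the two bonds change, the calculation finds that the synchronicity at the transition state of the methyl member, 0.44, is larger than that at the transition state of the hydroxy member, 0.29. At the far end of the path, the calculation gives that the reaction energy in electronic energy between the minima at the two ends of the path at ωB97M-V/def2-TZVP//B3LYP-D3(BJ)/def2-SVP in the gas phase for the hydroxy member, 20.1 kcal/mol, is lower than that for the methyl member, 40.5 kcal/mol. And the length of the closing bond at the transition state? In this pair the lower barrier in electronic energy above the minimum at the reactant end of the path at ωB97M-V/def2-TZVP//B3LYP-D3(BJ)/def2-SVP in the gas phase goes with the longer C1-C3 distance at the transition state.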